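Here is the step as drawn: `CC(C)CNS(=O)(=O)C[C@]12CC[C@H](C1(C)C)[C:8](=[CH2:1])C2=O.F[C:4](F)F>>CC(C)CNS(=O)(=O)C[C@]12CC[C@H](C1(C)C)[C:8]([CH2:1][C:4](F)(F)F)C2=O`. C1 is a methylene end with two hydrogens, double-bonded to C8. C8 is a ring carbon right next to the ketone carbonyl group, and the sulfonamide arm sits on the ring carbon at the other side of that carbonyl. C4 is the carbon of the trifluoromethyl radical and carries three fluorines.

What happens here is an attack of a carbon radical at the methylene end of an alkene that bears a carbonyl group.

The one new bond is C1-C4 forms, in the drawn product, and C1-C8 drops to a single bond, leaving the radical centre on C8.

The forecaster reasoned that the trifluoromethyl radical would be very reactive and that C1 would be easy to reach. It reasoned that the ketone next to the alkene would make it a poorer partner for an electrophilic radical. It reasoned that the gain in delocalisation at C8 should work the other way. It expected the weak attraction between the two partners to add a little to the barrier as well. The forecaster reasoned that so strongly exothermic a step should have an early transition state with C1-C4 long.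

Now the geometry. The optimised transition state has a C1-C4 distance of 2.50 Å in the transition structure and a C1-C8 distance of 1.33 Å in the transition structure. The forecast of 2.35 Å for C1-C4 turned out 0.15 Å too short. In the reactant the alkene bond shows C1-C8 of length 1.32 Å at the reactant end of the path. The product has C1-C8 of length 1.48 Å at the path's product end and a C1-C4 distance of 1.51 Å at the path's end.

How large is the barrier? Counting starts at the two partners' complex, in gas-phase electronic energy. Both energies and geometries were produced by OrbMol v2, a neural network potential. The computation shows a barrier of 1.8 kcal/mol. As for the climb itself, the blind forecast of 4.0 kcal/mol for the barrier came out 2.2 kcal/mol too high. The step closes with a -44.0 kcal/mol reaction energy between the two end minima. The start is one located arrangement of the partners, in one conformer, which need not be the lowest. The potential imitates ωB97M-V in def2-TZVPD.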